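Start with what is drawn: `Br/[CH:2]=[CH:7]/[CH:1]=[CH2:6].CN(C)C(=O)C[CH:5]=[O:3]>>CN(C)C(=O)C[C@H:5]1[C@@H:2](Br)[CH:7]=[CH:1][CH2:6][O:3]1`. Bromine sits on C2, one end of the diene, and the other end, C6, is a bare methylene. C5 is an aldehyde carbon double-bonded to O3, and a methylene links it to the dimethylamide group.

As drawn, from left to right, this step is a hetero-Diels-Alder reaction of a diene with a heterodienophile.

What must change? C2-C5 forms and C6-O3 forms, closing a six-membered ring that contains O3. C5-O3 drops to a single bond, C2-C7 drops to a single bond, C1-C6 drops to a single bond and C7-C1 rises to a double bond. The transition state is endo, its reacting atoms forming a ring of six.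

What could be foreseen from the structures alone? The forecaster reasoned that the aldehyde should be a poor partner for this diene. It thought the strong carbon-oxygen double bond would resist, and it reasoned that a remote amide behind a methylene would give little activation. The forecaster thought the bromine on C2 would withdraw density from the diene and get in the way of the forming bond. It expected a barrier above that of an all-carbon cycloaddition. The forecaster reasoned that trading pi bonds for new single bonds should release energy. It expected a smaller gain than in the all-carbon case, since the lost carbon-oxygen pi bond should be worth more.

Before any energy can mean anything, its terms have to be fixed. Unless something else is named, an energy here is an electronic energy at ωB97M-V/def2-TZVP on geometries from B3LYP-D3(BJ)/def2-SVP in the gas phase and a barrier is counted from the separated molecules.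

How high, then, is the saddle point? The calculation finds a 25.1 kcal/mol barrier in electronic energy above the separated molecules at ωB97M-V/def2-TZVP//B3LYP-D3(BJ)/def2-SVP in the gas phase. The blind forecast of 27.0 kcal/mol for the barrier in electronic energy above the separated molecules at ωB97M-V/def2-TZVP//B3LYP-D3(BJ)/def2-SVP in the gas phase came out 1.9 kcal/mol too high, which counts as a hit.

Is that the only honest figure? Vibrations have to be asked about next, and the zero-point term brings a 27.2 kcal/mol barrier in electronic energy with zero-point energy above the separated molecules at ωB97M-V/def2-TZVP//B3LYP-D3(BJ)/def2-SVP in the gas phase. Thermal corrections to the enthalpy bring a 26.2 kcal/mol barrier in enthalpy above the separated molecules at ωB97M-V/def2-TZVP//B3LYP-D3(BJ)/def2-SVP in the gas phase.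

The free energy of activation is the difference in Gibbs free energy between the transition state and the starting state, at a stated temperature and standard state. Its harmonic form comes to a 40.9 kcal/mol barrier in free energy (harmonic, 1 atm) above the separated molecules at ωB97M-V/def2-TZVP//B3LYP-D3(BJ)/def2-SVP in the gas phase. What of the low modes? Their treatment after Grimme yields a 41.7 kcal/mol barrier in free energy (low modes after Grimme, 1 atm) above the separated molecules at ωB97M-V/def2-TZVP//B3LYP-D3(BJ)/def2-SVP in the gas phase. And the standard state? The harmonic value on the molar scale is a 39.0 kcal/mol barrier in free energy (harmonic, 1 M) above the separated molecules at ωB97M-V/def2-TZVP//B3LYP-D3(BJ)/def2-SVP in the gas phase. With the Grimme treatment, that scale shows a 39.8 kcal/mol barrier in free energy (low modes after Grimme, 1 M) above the separated molecules at ωB97M-V/def2-TZVP//B3LYP-D3(BJ)/def2-SVP in the gas phase.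

From where should the count begin? The two partners can also meet in a complex, and this zero yields a 28.2 kcal/mol barrier in electronic energy above the complex of the two partners at ωB97M-V/def2-TZVP//B3LYP-D3(BJ)/def2-SVP in the gas phase. On the free-energy side, the same zero shows a 34.1 kcal/mol barrier in free energy (harmonic, 1 M) above the complex of the two partners at ωB97M-V/def2-TZVP//B3LYP-D3(BJ)/def2-SVP in the gas phase.

Where does the step lead? The path spans a reaction energy that comes to -23.0 kcal/mol in electronic energy between the minima at the two ends of the path at ωB97M-V/def2-TZVP//B3LYP-D3(BJ)/def2-SVP in the gas phase. The geometry method reports a reaction energy that comes to -21.0 kcal/mol in electronic energy between the minima at the two ends of the path at B3LYP-D3(BJ)/def2-SVP in the gas phase. The two sides show a reaction energy that comes to -31.7 kcal/mol in electronic energy between the separate, relaxed molecules of the two sides at ωB97M-V/def2-TZVP//B3LYP-D3(BJ)/def2-SVP in the gas phase. The blind forecast of -19.0 kcal/mol for the reaction energy in electronic energy between the separate, relaxed molecules of the two sides at ωB97M-V/def2-TZVP//B3LYP-D3(BJ)/def2-SVP in the gas phase came out 12.7 kcal/mol too high.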